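`C1CC1[C:8]#[N+:9][O-:4].CO/[CH:2]=[CH:7]/C#N`

Student: If a paper quotes one barrier for this cycloaddition, what do other levels give for the same saddle point?

Tutor: Begin with the atoms where the bonds change. At the saddle point the reacting atoms form a ring of five atoms: O4, N9 and C8 from `C1CC1[C:8]#[N+:9][O-:4]`, and C7 and C2 from `CO/[CH:2]=[CH:7]/C#N`. In the oxide, C8 carries the cyclopropyl group and holds a triple bond to N9, which bears the formal positive charge; O4 bears the negative one. In the alkene, C2 carries the methoxy group and C7 carries the cyano group. Two new bonds form: C8-C7 forms, and O4-C2 forms. As drawn, C8-N9 drops to a double bond and C7-C2 drops to a single bond. The outcome is `CO[C@H:2]1[O:4][N:9]=[C:8](C2CC2)[C@@H:7]1C#N`, where the methoxy carbon is bonded to oxygen and the cyano carbon is bonded to the carbon that holds the cyclopropyl group.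

All structures, meaning the saddle point and the minima on both sides of it, were optimised at B3LYP-D3(BJ)/def2-SVP in the gas phase. Every other level is a single point on those same structures. Before any energy we need a convention: barriers are counted from the separated molecules; unless something else is named they are given in electronic energy, in the gas phase, at B3LYP-D3(BJ)/def2-SVP.

How high is the saddle point at the level of the geometries themselves? The calculation finds a barrier in electronic energy above the separated molecules at B3LYP-D3(BJ)/def2-SVP in the gas phase that comes to 7.5 kcal/mol. And where does the product lie? For the whole step it yields a reaction energy of -38.5 kcal/mol in electronic energy between the separate, relaxed molecules of the two sides at B3LYP-D3(BJ)/def2-SVP in the gas phase.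

What remains when the dispersion term is left out? Then we have a barrier in electronic energy above the separated molecules at B3LYP/def2-SVP//B3LYP-D3(BJ)/def2-SVP in the gas phase that comes to 14.4 kcal/mol, along with a reaction energy of -32.3 kcal/mol in electronic energy between the separate, relaxed molecules of the two sides at B3LYP/def2-SVP//B3LYP-D3(BJ)/def2-SVP in the gas phase. Said as a difference, at B3LYP-D3(BJ)/def2-SVP, in electronic energy, the D3(BJ) dispersion term lowers the barrier, counted from the separated molecules, by 6.8 kcal/mol.

Now another family of levels, taken one basis set after the other. What does the saddle point cost there? The single points come out with a barrier in electronic energy above the separated molecules at M06-2X/6-31G(d)//B3LYP-D3(BJ)/def2-SVP in the gas phase that comes to 10.9 kcal/mol. Set against the starting value, going from B3LYP-D3(BJ)/def2-SVP to M06-2X/6-31G(d)//B3LYP-D3(BJ)/def2-SVP, in electronic energy in the gas phase, raises the barrier, counted from the separated molecules, by 3.4 kcal/mol. The product is placed by a reaction energy of -48.7 kcal/mol in electronic energy between the separate, relaxed molecules of the two sides at M06-2X/6-31G(d)//B3LYP-D3(BJ)/def2-SVP in the gas phase.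

Next in line is a barrier in electronic energy above the separated molecules at M06-2X/def2-TZVP//B3LYP-D3(BJ)/def2-SVP in the gas phase that comes to 14.5 kcal/mol. Here going from B3LYP-D3(BJ)/def2-SVP to M06-2X/def2-TZVP//B3LYP-D3(BJ)/def2-SVP, in electronic energy in the gas phase, raises the barrier, counted from the separated molecules, by 7.0 kcal/mol. Beside it stands a reaction energy of -42.1 kcal/mol in electronic energy between the separate, relaxed molecules of the two sides at M06-2X/def2-TZVP//B3LYP-D3(BJ)/def2-SVP in the gas phase.

One level is still open. What does it say about the same structures? Its single points return a barrier in electronic energy above the separated molecules at ωB97M-V/def2-TZVP//B3LYP-D3(BJ)/def2-SVP in the gas phase that comes to 11.0 kcal/mol, and a reaction energy of -47.0 kcal/mol in electronic energy between the separate, relaxed molecules of the two sides at ωB97M-V/def2-TZVP//B3LYP-D3(BJ)/def2-SVP in the gas phase. Against the level of the geometries, going from B3LYP-D3(BJ)/def2-SVP to ωB97M-V/def2-TZVP//B3LYP-D3(BJ)/def2-SVP, in electronic energy in the gas phase, raises the barrier, counted from the separated molecules, by 3.4 kcal/mol.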